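`C[CH:4](C)[C@H:5]1C[C@H:8]1[OH:1]`

Note to self, start with the drawing. The reactant is a cyclopropanol: the hydroxyl group, O1 with H1, sits on ring carbon C8, and an isopropyl group sits on the neighbouring ring carbon C5, with an unlabelled methylene as the third ring member. C4 is the branching carbon of that isopropyl group, bearing H4 and two methyl groups. The reaction as drawn: `C[CH:4](C)[C@H:5]1C[C@H:8]1[OH:1]>>C[C:4](C)=[CH:5]C[CH:8]=[O:1].[H][H]`.

The class of this step gathers steps that start from one molecule, drawn from two public data sets and recomputed alike, in each of which, as here, a hydrogen-hydrogen bond forms, a carbon-carbon bond breaks, a carbon-hydrogen bond breaks, a hydrogen-oxygen bond breaks, a carbon-carbon single bond becomes a double bond and a carbon-oxygen single bond becomes a double bond. Of a structure only the changing bonds, and which of them have an atom in common, decide on membership; 8 non-hydrogen atoms is the largest member's size.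

C5 and C8 each bear one hydrogen in the reactant, and the reacting hydrogens H1 and H4 sit on O1 and C4, at opposite ends of the atom chain running C4, C5, C8, O1. Three bonds break: C4-H4, O1-H1 and the ring bond C5-C8. One bond forms, H4-H1, and it makes dihydrogen, `[H][H]`. C4-C5 rises to a double bond and C8-O1 rises to a double bond. At the saddle point the reacting atoms form a ring of six atoms. The other product, `C[C:4](C)=[CH:5]C[CH:8]=[O:1]`, is an open chain: C4 now bears no hydrogen, and C8 is an aldehyde carbon bearing one hydrogen.

Gas phase, electronic energies, barriers from the minimum at the reactant end of the path; the geometries come from B3LYP-D3(BJ)/def2-SVP. -1.8 kcal/mol: by so much this step's barrier moves from B3LYP/def2-SVP, 51.8 kcal/mol, to B3LYP-D3(BJ)/def2-SVP, 50.0 kcal/mol. For that change the class's median is -1.5 kcal/mol over 42 steps computed alike; eight of ten lie between -1.9 kcal/mol and -1.1 kcal/mol; this step lies inside that span. What carries over to a next step computed alike is the barrier at B3LYP/def2-SVP plus the class's median, with an allowance of 0.4 kcal/mol, as an estimate of the barrier at B3LYP-D3(BJ)/def2-SVP: of the steps counted, eight of ten or more bear that out. This step itself: 51.8 kcal/mol at B3LYP/def2-SVP against 50.0 kcal/mol at B3LYP-D3(BJ)/def2-SVP, 1.8 kcal/mol apart; with the median added 50.3 kcal/mol, 0.3 kcal/mol apart: within the allowance. The 42 steps counted include this step.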